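What is the barrier of this step, and how does its value depend on the kind of energy and on the starting point of the count?

In `Fc1ccc([N:3]=[N+:4]=[N-:1])cc1.c1coc([C:7]#[CH:8])c1>>Fc1ccc(-[n:3]2[n:4][n:1][cH:8][c:7]2-c2ccco2)cc1`, the fluorophenyl group sits on N3, at one end of the azide chain, and N4 stands between N3 and the bare terminal nitrogen N1. On the alkyne, the furyl ring sits on C7, while C8 is the terminal carbon and carries a hydrogen. The product shows two new bonds, N3-C7 and N1-C8, and these close a ring of five atoms: N3, N4, N1, C8 and C7. The furyl ring on C7 and the fluorophenyl group on N3 therefore stand on neighbouring ring atoms.

The step drawn here, read from left to right, is a 1,3-dipolar cycloaddition of an azide to an alkyne.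

The forecaster reasoned that azide and alkyne should both bend away from linearity on the way up. The forecaster judged that this distortion would outweigh charge transfer. It expected the fluorophenyl group to change little. The forecaster thought the furyl ring would conjugate with the triple bond and help the interaction somewhat. It also thought that contact between the furyl and aryl groups would offset part of that gain. For the energy of the whole step, the forecaster reasoned that two pi bonds would be traded for two new sigma bonds. It expected the new triazole ring to release a great deal of heat, with conjugation to both rings adding a little further.

As for the convention, what follows is electronic energy at ωB97M-V/def2-TZVP on geometries from B3LYP-D3(BJ)/def2-SVP in the gas phase, with each barrier counted from the separated molecules, wherever nothing else is named. The calculation finds a barrier that comes to 18.8 kcal/mol in electronic energy above the separated molecules at ωB97M-V/def2-TZVP//B3LYP-D3(BJ)/def2-SVP in the gas phase. The blind forecast of 26.0 kcal/mol for the barrier in electronic energy above the separated molecules at ωB97M-V/def2-TZVP//B3LYP-D3(BJ)/def2-SVP in the gas phase turned out 7.2 kcal/mol too high.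

Zero-point energy is the vibrational energy that a molecule keeps even at absolute zero. With this term included, the step shows a barrier that comes to 19.2 kcal/mol in electronic energy with zero-point energy above the separated molecules at ωB97M-V/def2-TZVP//B3LYP-D3(BJ)/def2-SVP in the gas phase. Enthalpy brings a barrier that comes to 19.0 kcal/mol in enthalpy above the separated molecules at ωB97M-V/def2-TZVP//B3LYP-D3(BJ)/def2-SVP in the gas phase. The next kind of energy gives a barrier that comes to 31.2 kcal/mol in free energy (harmonic, 1 atm) above the separated molecules at ωB97M-V/def2-TZVP//B3LYP-D3(BJ)/def2-SVP in the gas phase. Treating the low modes separately gives a barrier that comes to 32.8 kcal/mol in free energy (low modes after Grimme, 1 atm) above the separated molecules at ωB97M-V/def2-TZVP//B3LYP-D3(BJ)/def2-SVP in the gas phase. A change of standard state gives a barrier that comes to 30.9 kcal/mol in free energy (low modes after Grimme, 1 M) above the separated molecules at ωB97M-V/def2-TZVP//B3LYP-D3(BJ)/def2-SVP in the gas phase. With harmonic modes, the same standard state gives a barrier that comes to 29.3 kcal/mol in free energy (harmonic, 1 M) above the separated molecules at ωB97M-V/def2-TZVP//B3LYP-D3(BJ)/def2-SVP in the gas phase.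

The other starting point is the complex of the two partners. From that minimum, the saddle point stands at a barrier that comes to 25.0 kcal/mol in electronic energy above the complex of the two partners at ωB97M-V/def2-TZVP//B3LYP-D3(BJ)/def2-SVP in the gas phase. The same starting point also yields a barrier that comes to 26.1 kcal/mol in free energy (low modes after Grimme, 1 atm) above the complex of the two partners at ωB97M-V/def2-TZVP//B3LYP-D3(BJ)/def2-SVP in the gas phase.

The last question is where the step leads. The path has a reaction energy that comes to -65.5 kcal/mol in electronic energy between the minima at the two ends of the path at ωB97M-V/def2-TZVP//B3LYP-D3(BJ)/def2-SVP in the gas phase. The geometry method has a reaction energy that comes to -62.3 kcal/mol in electronic energy between the minima at the two ends of the path at B3LYP-D3(BJ)/def2-SVP in the gas phase. The step has a reaction energy that comes to -71.8 kcal/mol in electronic energy between the separate, relaxed molecules of the two sides at ωB97M-V/def2-TZVP//B3LYP-D3(BJ)/def2-SVP in the gas phase. The blind forecast of -56.0 kcal/mol for the reaction energy in electronic energy between the separate, relaxed molecules of the two sides at ωB97M-V/def2-TZVP//B3LYP-D3(BJ)/def2-SVP in the gas phase turned out 15.8 kcal/mol too high.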